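In `CC(C)(C)C[C@@:5]1([Cl:2])[N:6]=[N:4]1>>CC(C)(C)C[C:5][Cl:2].[N:6]#[N:4]`, the bonds that have to break are C5-N6 and C5-N4, and no new bond has to be made. The step drawn here, read from left to right, is a loss of dinitrogen from a diazirine to a carbene.

What are you looking at on the left? A neutral three-membered ring of C5, N6 and N4, with N6 and N4 joined to each other by a double bond and each joined to C5 by a single bond. Neither nitrogen carries anything else: no hydrogen, no substituent. C5 is the one ring atom with substituents, and it has two of them. One is Cl2. The other is a methylene carbon, and that methylene carbon carries a tert-butyl group, three methyl groups on one quaternary carbon. That makes four bonds at C5 as drawn: two to the ring nitrogens, one to Cl2, one to the methylene carbon. The tert-butyl group and the methylene carbon stand outside the ring, and their bonds are drawn alike on both sides of the arrow. What about C5-Cl2? It is drawn as a single bond on both sides as well.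

And the right-hand side? Two separate molecules. The ring is gone. N6 and N4 stand as a molecule of their own, joined by a triple bond and bonded to nothing else. How many neighbours does C5 have now? Two: Cl2 and the methylene carbon.

The geometries come from B3LYP-D3(BJ)/def2-SVP; the barriers, electronic energies in the gas phase, count from the reactant at its lowest located minimum. The barrier of this step: 35.2 kcal/mol at B3LYP-D3(BJ)/def2-SVP; 29.7 kcal/mol at B3LYP-D3(BJ)/def2-TZVP; the move, -5.5 kcal/mol. Its class, 56 steps computed alike, has a median of -4.4 kcal/mol for that change, with eight of ten from -5.3 kcal/mol to -3.3 kcal/mol: this step lies under the lower end of that span. The barrier at B3LYP-D3(BJ)/def2-SVP with the class's median added came within 1.1 kcal/mol of the barrier at B3LYP-D3(BJ)/def2-TZVP in eight of ten or more of these steps: allow for as much on a next step of the class. On this step itself 35.2 kcal/mol with the median added gives 30.8 kcal/mol, 1.1 kcal/mol from the 29.7 kcal/mol at B3LYP-D3(BJ)/def2-TZVP: within that allowance; that allowance is the span's longer side: a step can lie beyond the nearer end of the span and within the allowance; taken as it is, the barrier at B3LYP-D3(BJ)/def2-SVP misses that at B3LYP-D3(BJ)/def2-TZVP by 5.5 kcal/mol; this step is one of the 56 steps counted.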